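`C1CC1[N+:2](=[CH2:6])[O-:1].FC(F)(F)C[C:5]#[CH:7]>>FC(F)(F)C[C:5]1=[CH:7][O:1][N:2](C2CC2)[CH2:6]1`

`C1CC1[N+:2](=[CH2:6])[O-:1].FC(F)(F)OC[C:5]#[CH:7]>>FC(F)(F)OC[C:5]1=[CH:7][O:1][N:2](C2CC2)[CH2:6]1`

Read from left to right, both reactions drawn here are of one class: each is a 1,3-dipolar cycloaddition of a nitrone to an alkyne.

Both the trifluoromethyl member and the trifluoromethoxy member start from the same nitrone. Its methylene end, C6, is double-bonded to N2, and N2 carries the positive charge, the cyclopropyl ring and O1, which holds the negative charge. The partner in each case is a terminal alkyne with its triple bond between C5 and C7: C7 holds a hydrogen and C5 holds the side chain. Two bonds form in the same step, C6-C5 and O1-C7. No bond breaks outright: C6-N2 drops to a single bond, and C5-C7 goes from triple to double. The one change between the members lies in the side chain. C5 is bonded to a methylene carbon, and that methylene carries the trifluoromethyl group in the trifluoromethyl member and the trifluoromethoxy group, bound through its oxygen, in the trifluoromethoxy member. The changed group stands not on a reacting atom but on a neighbour of one: the methylene lies between it and C5. Each product is a neutral ring of five atoms, O1, N2, C6, C5 and C7, with a double bond between C5 and C7, the cyclopropyl ring still on N2 and the side chain still on C5.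

Which barrier is the lower is said only for gaps over 1.0 kcal/mol; every barrier below is an electronic energy in the gas phase; one set of geometries, from B3LYP-D3(BJ)/def2-SVP, serves both levels; both members' barriers are counted from the separated molecules.

The barriers at B3LYP-D3(BJ)/def2-SVP are 8.0 kcal/mol for the trifluoromethyl member and 7.5 kcal/mol for the trifluoromethoxy member: the two lie 0.5 kcal/mol apart, too close to call.

The trifluoromethyl member's barrier stands at 13.6 kcal/mol and the trifluoromethoxy member's at 11.6 kcal/mol at B3LYP-D3(BJ)/def2-TZVP: the trifluoromethoxy member has the lower barrier, by 2.0 kcal/mol.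

The change from B3LYP-D3(BJ)/def2-SVP to B3LYP-D3(BJ)/def2-TZVP moves the trifluoromethyl member's barrier by +5.6 kcal/mol and the trifluoromethoxy member's by +4.1 kcal/mol; taken as the trifluoromethoxy member's barrier less the trifluoromethyl member's, the gap is -0.5 kcal/mol at B3LYP-D3(BJ)/def2-SVP and -2.0 kcal/mol at B3LYP-D3(BJ)/def2-TZVP, a move of 1.5 kcal/mol.

For the 438 pairs counted in this class, which 420 reactions make up, barriers move by 4.9 kcal/mol in the median, gaps by 0.4 kcal/mol, each taken without its sign; in eight of ten pairs the gap moves by 0.8 kcal/mol at most; of the 285 pairs whose gap is called at B3LYP-D3(BJ)/def2-SVP, the order at B3LYP-D3(BJ)/def2-TZVP is the same in 253, the reverse in none and too close to call in 32; this pair is one of those counted.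

Turning to a further pair of the class, what the gap is at B3LYP-D3(BJ)/def2-SVP serves as the estimate at B3LYP-D3(BJ)/def2-TZVP, and eight of ten stay within 0.8 kcal/mol of that; a single barrier is another matter: its median move, 4.9 kcal/mol, is at least twice the gap's, 0.4 kcal/mol; these numbers are on the change of level alone, not on how true either level is.

With 1.5 kcal/mol, the move of this pair's gap lies beyond the allowance of 0.8 kcal/mol; the order of the two is too close to call at B3LYP-D3(BJ)/def2-SVP and called at B3LYP-D3(BJ)/def2-TZVP, with the trifluoromethoxy member the lower.

How often such an estimate holds was counted on some computed cases of the class; for further cases it may hold less often.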